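The question is which bonds the step `COc1ccc([N:1]2[CH2:3][C:2](C)(C)[C:7]2=O)cc1>>COc1ccc([N:1]=[C:7]=O)cc1.C[C:2](C)=[CH2:3]` breaks and remakes, and what reaction energy belongs to it. In the labelled reactant, N1 bears a para-methoxyphenyl group, C7 bears the carbonyl oxygen, C2 bears two methyl groups and carries no hydrogen, and C3 is a methylene carbon. The step drawn here, read from left to right, is a [2+2] cycloreversion of a beta-lactam to an alkene and an isocyanate.

The left side is one molecule, the beta-lactam `COc1ccc([N:1]2[CH2:3][C:2](C)(C)[C:7]2=O)cc1`, whose ring has four atoms. The right side has two molecules. One is the aryl isocyanate `COc1ccc([N:1]=[C:7]=O)cc1`, in which C7 stands between N1 and the oxygen, with a double bond to each. The other is the alkene `[CH2:3]=[C:2](C)C`, whose double bond joins C2 and C3.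

Two bonds of the ring break, and as drawn they share no atom. C2-C7 is lost, the bond between the carbon with the two methyl groups and the carbonyl carbon. C3-N1 is lost as well, the bond between the methylene carbon and the nitrogen that bears the aryl group. The other two ring bonds stay in place as connections: N1-C7 rises to a double bond, and C2-C3 rises to a double bond. No pair of atoms that is unbonded on the left side becomes bonded on the right. On the product side, C2 is the end of the alkene with two methyl groups and C3 is its methylene end.

Energies, geometries and harmonic frequencies alike come from B3LYP-D3(BJ)/def2-SVP, gas phase; throughout this class one molecule becomes two; both reaction energies are taken between the separate, relaxed molecules of the two sides, the reactant side's energy being taken off the product side's; each species counts as an ideal gas at 1 atm, 298.15 K; what is called the entropy term is minus the temperature times the change of entropy: plus where entropy is lost, minus where it is gained. This step's reaction energy: 18.4 kcal/mol in electronic energy, 1.3 kcal/mol in free energy; the correction is -17.1 kcal/mol. By itself the entropy term is -14.1 kcal/mol: each of the two products has translation and rotation of its own, where the one reactant had a single share; the remaining -3.0 kcal/mol of the correction comes from zero-point energy and thermal enthalpy. Whatever the class, over 8,900 computed steps in which one molecule becomes two, the largest with 27 non-hydrogen atoms, the median of the corrections is -15.2 kcal/mol and four in five fall between -17.1 kcal/mol and -13.4 kcal/mol; where no class is known, the rule by the count of molecules serves: take 15.2 kcal/mol off the electronic reaction energy and keep a margin of 1.9 kcal/mol. The margin is too narrow for some kinds of splitting, though, which take off about 18 kcal/mol. Counting this class alone, 46 steps give a median correction of -16.8 kcal/mol, four in five between -17.9 kcal/mol and -16.2 kcal/mol; this step lies inside that range. Knowing the class sharpens the estimate: take 16.8 kcal/mol off the electronic reaction energy of a further step to reach the one in free energy, margin 1.1 kcal/mol (how far that range reaches from its median: at least four in five of the counted steps stay within that margin); a margin here is on the correction alone, not on the reaction energy's own accuracy. On this step, by the count of molecules alone, 18.4 kcal/mol less 15.2 kcal/mol gives 3.2 kcal/mol, which lies 1.9 kcal/mol from the computed 1.3 kcal/mol: inside the count's margin of 1.9 kcal/mol. By the class's rule the estimate is 18.4 kcal/mol less 16.8 kcal/mol, or 1.6 kcal/mol: a gap of 0.3 kcal/mol to the computed 1.3 kcal/mol, inside that rule's margin of 1.1 kcal/mol; of the two the class's rule lands nearer.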